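What does the transition state of the step `C[Si](C)(C)O/[CH:9]=[CH:8]/[CH:4]=[CH2:6].N#C[C:1]#[CH:2]>>C[Si](C)(C)O[C@@H:9]1[CH:8]=[CH:4][CH2:6][CH:2]=[C:1]1C#N` look like, and how high is its barrier?

The forecaster thought of the two substituents on seeing the structures: the silyloxy group at C9 should push electron density onto C6, and the cyano group should pull density away from C2. As drawn, from left to right, this step is a Diels-Alder reaction with an alkyne as the dienophile. Partner A is `[CH2:6]=[CH:4]/[CH:8]=[CH:9]/O[Si](C)(C)C`, which bears C4, C6, C8 and C9, and partner B is `[CH:2]#[C:1]C#N`, which bears C1 and C2.

The drawn structures settle what has to change. Partner A carries the silyloxy group on C9, and C6 is its unsubstituted terminal carbon. Partner B carries the cyano group on C1, and C2 bears a hydrogen. C6-C2 and C9-C1 form and close a six-membered ring. C2-C1 drops to a double bond, C8-C9 and C6-C4 drop to single bonds, and C4-C8 rises to a double bond.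

The forecaster reasoned that C6 would be the most nucleophilic end and that C2 would be the most electrophilic end. It concluded that these two atoms should be the matched pair. C6-C2 should then be the shorter and more advanced bond at the transition state, and C9-C1 should stay longer. The forecaster judged that an alkyne would be a somewhat less willing partner than the corresponding alkene. It assumed that the diene would pay for reaching the cisoid shape and for losing entropy. The forecaster argued that the strong match of the two groups should lower the barrier against an unactivated pair. The forecaster expected the step to be strongly exergonic, with two new bonds forming. From this it inferred that the transition state should be early and that both forming bonds should still be long.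

The first thing to settle is the geometry of the saddle point. The optimised structure has a C6-C2 distance of 2.08 Å at the transition state. The forecast of 2.15 Å for C6-C2 turned out 0.07 Å too long, which counts as a hit. The other new bond stands at a C9-C1 distance of 2.75 Å. The forecast of 2.55 Å for C9-C1 turned out 0.20 Å too short. For scale, the product has a C6-C2 distance of 1.49 Å at the product end of the path and a C9-C1 distance of 1.52 Å.

How far have the two new bonds come by the time the saddle point is reached? Bond orders are Wiberg bond orders in the IAO basis and charges are IAO charges, at B3LYP-D3(BJ)/def2-SVP. The saddle point carries a bond order of 0.40 for C6-C2 at the transition state and a bond order of 0.12 for C9-C1. Measured along the whole path, C6-C2 stands at 38% of its change in bond order, and C9-C1 stands at 11% of its change in bond order. On average the two forming bonds stand at 25% of their change in bond order, and the pair shows a synchronicity of 0.46 at the transition state. Now the position of the saddle point on the path. The blind forecast that the transition state would be early holds: the transition state is early. As for the course of the path, along the path the bonds change in one stage, and along the path C6-C2 changes before C9-C1. Inside partner A, the calculation has a bond order of 1.33 for C4-C8 at the transition state, a bond order of 1.48 for C6-C4 and a bond order of 1.50 for C8-C9. The alkyne of partner B shows a bond order of 2.36 for C2-C1.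

What remains is the energy. The level is ωB97M-V/def2-TZVP//B3LYP-D3(BJ)/def2-SVP in the gas phase, the energies are given in free energy (low modes after Grimme, 1 M) and a barrier is counted from the separated molecules, unless something else is named. Between the frontier orbitals, the gap from the HOMO of partner B to the LUMO of partner A at B3LYP-D3(BJ)/def2-SVP, 8.1 eV, is larger than the gap from the HOMO of partner A to the LUMO of partner B at B3LYP-D3(BJ)/def2-SVP, 4.0 eV. Over the whole step, the calculation arrives at a reaction energy of -48.5 kcal/mol between the separate, relaxed molecules of the two sides, in free energy (low modes after Grimme, 1 M) at ωB97M-V/def2-TZVP//B3LYP-D3(BJ)/def2-SVP in the gas phase. The electronic climb splits into three terms: the 14.2 kcal/mol of electronic energy to distort partner A, the 9.6 kcal/mol of electronic energy to distort partner B and the electronic interaction energy of -17.9 kcal/mol between them add up to the barrier of 5.9 kcal/mol in electronic energy above the separated molecules at B3LYP-D3(BJ)/def2-SVP in the gas phase. For the climb in free energy, the step has a barrier that comes to 27.1 kcal/mol above the separated molecules, in free energy (low modes after Grimme, 1 M) at ωB97M-V/def2-TZVP//B3LYP-D3(BJ)/def2-SVP in the gas phase. The blind forecast of 24.0 kcal/mol for the barrier in free energy (low modes after Grimme, 1 M) above the separated molecules at ωB97M-V/def2-TZVP//B3LYP-D3(BJ)/def2-SVP in the gas phase turned out 3.1 kcal/mol too low.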